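How far does the barrier of `C[C:5](C)=[CH2:2].C=C(C)[CH2:3][NH2:4]>>[H]/[N:4]=[CH:3]/C(=C)C.C[CH:5](C)[CH3:2]` depend on which of two calculations we ask, and what should I allow for on a next step of this sort?

What changes in this step is this: two carbon-hydrogen bonds form, a carbon-hydrogen bond breaks, a hydrogen-nitrogen bond breaks, a carbon-nitrogen single bond becomes a double bond and a carbon-carbon double bond becomes a single bond; the class of this step holds steps that start from two molecules, taken from a public data set and computed anew, that share one pattern of such changes with it. The sorting looks at the changing bonds and at which of them share an atom, at nothing beyond in the molecules; the members hold up to 10 non-hydrogen atoms.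

Start with the bonds to be made and broken: C5-H3 and C2-H4 form, while H3-C3 and H4-N4 break. Two hydrogens change partners, H3 passing from C3 to C5 and H4 passing from N4 to C2. One molecule is isobutene, whose C5-C2 double bond joins C5, carrying two methyl groups, to C2, a methylene end. The other is a primary allylic amine. Its C3 bears H3, another hydrogen, the nitrogen N4 and an isopropenyl group, and N4 bears H4 and another hydrogen. In the same step C5-C2 drops to a single bond and C3-N4 rises to a double bond. At the saddle point the reacting atoms C5, C2, H4, N4, C3 and H3 form a ring of six atoms. What is new on the product side is a primary imine, with one hydrogen left on C3 and one on N4, and isobutane, in which C5 now bears the former H3 and C2 is a methyl group holding the former H4.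

Electronic energies in the gas phase, barriers from the separated molecules; both levels on geometries from B3LYP-D3(BJ)/def2-SVP. The barrier of this step: 42.0 kcal/mol at M06-2X/def2-TZVP; 42.9 kcal/mol at ωB97M-V/def2-TZVP; the move, +0.9 kcal/mol. The class's own record, 62 steps computed alike: a median move of +0.6 kcal/mol, eight of ten from -0.1 kcal/mol to +1.1 kcal/mol: this step lies inside that span. The class's median move, +0.6 kcal/mol, is smaller than the allowance, so it is the allowance that counts; for a next step of this class computed alike, add the class's median to its barrier at M06-2X/def2-TZVP and allow 0.7 kcal/mol either way for the barrier at ωB97M-V/def2-TZVP: it held in eight of ten or more of these steps. With nothing added this step's barriers at M06-2X/def2-TZVP and at ωB97M-V/def2-TZVP lie 0.9 kcal/mol apart; the class's median added gives a sum of 42.6 kcal/mol, 0.3 kcal/mol away: within the allowance. This step is one of the 62 steps counted.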